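Bonds first, and here is the whole step: `CCCCCCC#CC[C:3](CCl)=[O:6].[MnH:4]<-1<-2(<-[NH:1](CC[P:8]2(C)C)CC[P:5]1(C)C)(<-[C-]#[O+])<-[C-]#[O+]>>CCCCCCC#CC[C@@H:3](CCl)[O-:6].[Mn+:4]<-1<-2(<-[NH:1](CC[P:8]1(C)C)CC[P:5]2(C)C)(<-[C-]#[O+])<-[C-]#[O+]`. In the drawing C3-H4 forms, and Mn4-H4 breaks. The step is a hydride transfer from manganese to a carbonyl carbon, which gives an ion pair. The drawing starts from a ketone and a manganese hydride. The carbonyl carbon C3 carries O6, a chloromethyl group and a methylene that leads into an alkyne chain ending in a hexyl group. In the starting complex Mn4 holds two carbon monoxide ligands and an amine pincer with two dimethylphosphino arms. H4 sits on Mn4, H1 sits on N1, and ethylene bridges join N1 to P5 and P8, each closing a chelate ring through Mn4. On the other side of the step, C3 holds the former H4, O6 carries the negative charge, the manganese complex carries the positive one, and C3 has a fixed handedness. Both geometries and energies are those of a neural network potential named OrbMol v2.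

Now the open questions. Do the ketone and the complex sit apart in the first minimum? Which spin state applies? The two drawn molecules lie together as one complex at the start. The complex was computed as a singlet throughout. No bond lengths are given for the start and the end, as too few were checked.

How far has H4 travelled at the saddle point, and has O6 reached H1 by then? At the saddle point C3-H4 reads 1.67 Å, and at the saddle point Mn4-H4 stands at 1.72 Å. The angle Mn4-H4-C3 is 152° at the saddle. O6···H1 is 1.79 Å in the transition structure, and N1-H1 reads 1.03 Å in the transition structure. O6-C3 is 1.24 Å in the transition state. What about the grip of the pincer on the metal? Mn4-N1 reads 2.14 Å at the saddle, while Mn4-P5 is 2.25 Å at the transition state. Mn4-P8 measures 2.26 Å in the transition state.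

Does H1 stay on N1 in the second minimum, do the ions part, and does H4 let go of Mn4 entirely? At the end H1 is still on N1 and holds O6, and the two ions lie together as a pair. At the end H4 still bridges to Mn4, though no bond is drawn.

Then the energies. OrbMol v2 aims to copy ωB97M-V/def2-TZVPD; a small network trained at this level on similar steps corrected its electronic energies. Zero-point energy is missing from the electronic energies, while a hydrogen moves in this step. Counting starts at the first minimum, in gas-phase electronic energy. The step takes a climb of 5.9 kcal/mol to the saddle point. One conformer and arrangement of the partners was followed, and a lower one is not ruled out. The end minus the start is 0.4 kcal/mol, too little to call one the lower.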